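Study notes, for later. The forecaster's first thought on seeing the structures concerned this step: `O=C/[CH:4]=[CH:9]/[CH:5]=[CH:1]/COC[CH:3]=[CH2:8]>>O=C[C@@H:4]1[CH2:8][C@@H:3]2COC[C@@H:1]2[CH:5]=[CH:9]1`.

As drawn, from left to right, this step is an intramolecular Diels-Alder reaction.

Reading the drawing: C4 carries the aldehyde group, and a tether of carbon, oxygen and carbon runs from C1 to C3. Two bonds form, C1-C3 and C4-C8. Closing them builds a five-membered ring that holds the oxygen, fused to a six-membered carbon ring. In the drawing, C1-C5, C9-C4 and C3-C8 drop to a single bond, and C5-C9 rises to a double bond.

The forecaster reasoned that the aldehyde group would leave the diene short of electrons, but mistakenly took the deficit to be concentrated at C4, whereas conjugation places it at C9 and at the far end, C1. It expected the terminal carbon C8 to be the richer end of the unactivated alkene. The forecaster concluded that C4-C8 would be the more advanced new bond at the transition state. It reasoned that C1-C3 would lag, since the tether would constrain it and two more substituted carbons would have to meet. The gap between the two should be moderate, with neither partner strongly polarized. On the barrier, the forecaster thought that the tether would remove most of the translational entropy cost. It also expected the tether to freeze several rotors, and it expected the unactivated alkene to offer little electronic help. It concluded that these costs would weigh on the free energy barrier. The forecaster pictured a transition state midway between the extended reactant and the bicyclic product. It concluded that the transition state would be central, with both new bonds partly formed.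

Now to the calculation, beginning with the path. The path runs in one stage, and along the path C1-C3 and C4-C8 change together.

At the tether end, the optimised saddle point has C1-C3 measuring 2.20 Å at the transition state. The forecast of 2.35 Å for C1-C3 was 0.15 Å too long, which counts as a hit. At the aldehyde end, the same structure has C4-C8 measuring 2.24 Å. The forecast of 2.18 Å for C4-C8 was 0.06 Å too short, which counts as a hit. Side by side, C4-C8 at the transition state, 2.24 Å, is longer than C1-C3, 2.20 Å. For comparison, the computed path closes with C1-C3 measuring 1.54 Å at the product end of the path and C4-C8 measuring 1.54 Å.

How far have the bonds come? A note on terms: charges are IAO charges and bond orders are Wiberg bond orders in the IAO basis, at B3LYP-D3(BJ)/def2-SVP. On the new bonds, the bond order of C1-C3 at the transition state, 0.37, and that of C4-C8, 0.36, are about the same. The four-carbon chain carries C1-C5 with a bond order of 1.44 at the transition state, C5-C9 with a bond order of 1.43 and C9-C4 with a bond order of 1.41. The alkene of the tether arm carries C3-C8 with a bond order of 1.50. The two forming bonds have made 36% of their change in bond order on average. At the transition state, C1-C3 and C4-C8 are about equally far along. The blind forecast that the transition state would be central does not hold: the transition state is early.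

Now the energies. The level is ωB97M-V/def2-TZVP//B3LYP-D3(BJ)/def2-SVP in the gas phase, the energies are given in free energy (harmonic, 1 M) and a barrier is counted from the reactant at its lowest located minimum, unless something else is named. Between the two ends of the step, the calculation gives a reaction energy that comes to -28.1 kcal/mol in free energy (harmonic, 1 M) between the reactant and the product, each at its lowest located minimum at ωB97M-V/def2-TZVP//B3LYP-D3(BJ)/def2-SVP in the gas phase. The climb comes next, and in the computed profile on the geometries optimised at B3LYP-D3(BJ)/def2-SVP, the saddle point's and those of the minima on both sides, the barrier in free energy (harmonic, 1 M) above the reactant at its lowest located minimum in the gas phase comes to 26.0 kcal/mol at B3LYP-D3(BJ)/def2-SVP, 29.7 kcal/mol at M06-2X/def2-TZVP, 30.4 kcal/mol at ωB97X-D/6-311+G(d,p), 29.0 kcal/mol at ωB97X-D/def2-SVP and 30.1 kcal/mol at ωB97M-V/def2-TZVP. The blind forecast of 29.0 kcal/mol for the barrier in free energy (harmonic, 1 M) above the reactant at its lowest located minimum at ωB97M-V/def2-TZVP//B3LYP-D3(BJ)/def2-SVP in the gas phase was 1.1 kcal/mol too low, which counts as a hit.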